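`[Pd+:1]<-1<-2([c:3]3cn(c(=O)[nH]c3=O)[C@@H]3O[C@H](CO)[C@@H](F)C3)(<-[P:2](C(C)C)(CC[P:5]2(C(C)C)C(C)C)C(C)C)<-[CH2:4]=[CH2:6]1`

What stays the same on both sides of the step is the sugar ring with its fluorine and hydroxymethyl group, the uracil ring joined to that sugar through nitrogen, with its carbonyl groups, and the chelate that ties P2 and P5 to Pd1. The step, for a cationic palladium complex of a fluorinated uracil nucleoside, is `[Pd+:1]<-1<-2([c:3]3cn(c(=O)[nH]c3=O)[C@@H]3O[C@H](CO)[C@@H](F)C3)(<-[P:2](C(C)C)(CC[P:5]2(C(C)C)C(C)C)C(C)C)<-[CH2:4]=[CH2:6]1>>[Pd+:1]<-12(<-[c:3]3([CH2:4][CH2:6]2)c(=O)[nH]c(n([C@H]2C[C@H](F)[C@@H](CO)O2)c3)=O)<-[P:2](C(C)C)(CC[P:5]1(C(C)C)C(C)C)C(C)C`. The drawing shows an insertion of an alkene into a bond between cationic palladium and an aryl carbon. Around Pd1 sit C3 of the uracil ring and the ethene carbons C4 and C6. At the start Pd1 carries bis(diisopropylphosphino)ethane. The whole carries a single positive charge in all, and no counterion was included. Behind both geometries and energies stands the neural network potential OrbMol v2. In the drawing C3-C4 forms while Pd1-C4 breaks and Pd1-C3 loosens. C4 and C6 stay bonded to each other, and in the end form Pd1, C3, C4 and C6 make up a ring. C3 stays on Pd1 at the end in a looser hold, drawn as an arrow. The alkene starts in the plane of the other ligands, so no turn from an upright form is in the barrier. At the start C3 stands across Pd1 from P5, at the end C6 from P2, and no rearranged form was examined.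

The forecaster had the drawing, the kind of step, the method and a note on the starting form, but no number. The forecaster pictured a cationic metal centre under a strongly donating diphosphine of tight bite, with the whole task being the migration of C3 onto C4. The charge was judged to make the alkene electrophilic, and the pi system of the uracil ring was thought able to tilt towards C4 while still touching Pd1, and both helped. The carbonyl beside C3 was taken to make that carbon a slightly poorer nucleophile, and the sugar was set aside as too remote to matter. The isopropyl groups seemed to crowd the alkene and the ring, and closing the angle between them promised some relief, while the strong donor phosphine opposite C3 was mistakenly taken to hold that bond firmly (a strong donor in fact weakens the bond trans to it) and so was expected to keep the barrier moderate. The saddle point was pictured as fairly early to central, with Pd1-C3 only a little stretched. For the product, the forecaster weighed a pi bond and a metal-aryl bond traded for a carbon-carbon sigma bond and a metal-alkyl bond, with a weak contact at C3 partly filling the vacant site, and looked for clear exothermicity.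

A full answer now turns to the calculation and takes the geometry first. How far has the new bond come at the top? At the top C3-C4 reads 2.03 Å; it is 2.72 Å at the outset and 1.52 Å at the finish. The forecast of 2.02 Å for C3-C4 at the saddle lay 0.01 Å too short. Pd1-C3 is 2.08 Å at the outset and 2.14 Å at the top, and for Pd1-C3 at the saddle point the guess, 2.14 Å, equals what was computed. At the top Pd1-C4 measures 2.42 Å; it is 2.36 Å at the outset and 2.69 Å at the finish. Pd1-C6 is 2.13 Å at the top and 2.06 Å at the finish. At the outset C6-C4 is 1.35 Å, at the top 1.42 Å, at the finish 1.52 Å. The chelate comes next. At the top Pd1-P2 measures 2.31 Å; it is 2.27 Å at the outset and 2.39 Å at the finish, and at the top Pd1-P5 comes to 2.29 Å; it is 2.35 Å at the outset and 2.25 Å at the finish. OrbMol v2 aims to copy ωB97M-V/def2-TZVPD; a small network taught at that level on similar steps corrected its electronic energies. At the outset the angle P5-Pd1-P2 is 85°, at the top 85°, at the finish 87°. Values are gas-phase electronic energy, counted from the starting form. The step takes a climb of 11.9 kcal/mol to the saddle point. The barrier belongs to a single starting conformer. The end lies 13.6 kcal/mol below the start. That leaves a return barrier of 25.5 kcal/mol. The verdicts on the energies complete the answer. The forecast of 15.0 kcal/mol for the barrier came out 3.1 kcal/mol too high. On end minus start the forecaster offered -16.0 kcal/mol, which is 2.4 kcal/mol too low.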